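Begin with the ring of atoms in which the bonds change, and read it out of the reaction as drawn: `C/[N+:8]([O-:9])=[CH:7]/C#N.C[C:2](C)=[S:4]>>C[N:8]1[O:9][C:2](C)(C)[S:4][C@H:7]1C#N`. The step drawn here, read from left to right, is a 1,3-dipolar cycloaddition of a nitrone to a thiocarbonyl group.

Which atoms make up that ring? At the saddle point of this step the reacting atoms C7, N8, O9, C2 and S4 form it: three come from one partner and two from the other.

Take the nitrone, `C/[N+:8]([O-:9])=[CH:7]/C#N`. N8 carries a formal positive charge and a methyl group, and O9, bonded to N8, carries a formal negative charge. A double bond joins N8 to C7. What does C7 bear? One hydrogen and a cyano group, attached through the carbon of that group.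

Now the other partner, `C[C:2](C)=[S:4]`. C2 carries two methyl groups and is joined to S4 by a double bond. S4 bears nothing else.

Which bonds form? Two of them. C7-S4 joins the carbon with the hydrogen and the cyano group to the sulfur. O9-C2 joins the oxygen of the nitrone to the carbon with the two methyl groups. And what happens to the double bonds you have just met? C7-N8 drops to a single bond, and S4-C2 drops to a single bond. No atom leaves, and both partners end up in one molecule.

What do you have at the end? The product is `C[N:8]1[O:9][C:2](C)(C)[S:4][C@H:7]1C#N`. Walk round its ring: N8, O9, C2, S4, C7, and back to N8. The formal charges on N8 and O9 are gone, and the methyl group stays on N8. C7 now holds its hydrogen and its cyano group and is bonded to both N8 and S4. C2 holds its two methyl groups and is bonded to both O9 and S4. The sulfur and the oxygen in the product each link two ring atoms and carry no group of their own.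

A bond's progress is the share made of its change in Wiberg bond order from end to end of the path; the energies, electronic, in the gas phase, at B3LYP-D3(BJ)/def2-SVP, count from the complex of the two partners. This step's barrier is 7.5 kcal/mol and its reaction energy -12.0 kcal/mol. At the saddle point C7-S4 measures 2.52 Å (bond order 0.31) and O9-C2 measures 2.01 Å (bond order 0.38). There the two forming bonds have come 37% of their way on the mean; in its class, 32 steps computed alike, the median is 34% and eight of ten lie between 28% and 39%: this step lies inside that span. Of these steps the half with a reaction energy of -15.2 kcal/mol or under has its saddle points at a median of 32%, the other half at 37%: in this class the bonds have come less far at the saddle points of the more downhill steps; this step is of the less downhill half. Beside two other classes computed alike, from the most downhill on, each with its median reaction energy and the median of how far the bonds have come at its saddle points: an allylboration of an aldehyde, 88 steps: -35.9 kcal/mol, 38%; this step's class, 32 steps: -15.2 kcal/mol, 34%; a Cope rearrangement, 509 steps: -2.0 kcal/mol, 49%. On a next step of this step's class allow for 6 points to either side of the class's median: eight of ten or more of its steps lie within that; less far the more downhill that next step is.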